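Which bonds differ between the two sides of `C[S:7][O:3][C:8](C)(C)[C:2]#[C:6]C1OCCO1>>C[S@@:7](=[O:3])[C:6](C1OCCO1)=[C:2]=[C:8](C)C`, and what stands at the reacting atoms?

On the reactant side C8 carries two methyl groups, C6 carries a dioxolane ring through that ring's acetal carbon, and S7 carries a methyl group. C8 is also joined to O3 and to C2, C2 is triple-bonded to C6, and O3 is singly bonded to S7, which gives the chain S7, O3, C8, C2, C6. The step drawn here, read from left to right, is a [2,3]-sigmatropic rearrangement of a propargylic sulfenate to an allenyl sulfoxide.

The product is built around an allene made up of C6, C2 and C8, and C6 in that allene bears both the sulfur and the dioxolane ring. S7 has three neighbours on this side: its methyl carbon, O3 and C6. The product drawing gives S7 a defined configuration. C6-S7 is the new bond, and it joins the two ends of the chain. C8-O3 breaks, and C8 is left bonded to carbon alone. O3-S7 rises to a double bond, the sulfoxide group of the product. C2-C8 rises to a double bond as well. C6-C2, a triple bond on the reactant side, is a double bond on the product side.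

One set of geometries, optimised at B3LYP-D3(BJ)/def2-SVP, serves both levels; by reaction energy is meant the difference between the reactant and the product, each at its lowest located minimum; all energies are electronic energies in the gas phase. For this step the calculation gives a reaction energy of 4.3 kcal/mol at B3LYP-D3(BJ)/def2-SVP and of -3.2 kcal/mol at ωB97M-V/def2-TZVP, a shift of -7.5 kcal/mol; the two levels give the reaction energy opposite signs. In this class, with 138 steps counted, the shift has its median at -7.8 kcal/mol; -9.1 kcal/mol to -6.7 kcal/mol holds eight of ten; this step is not among those counted; it lies inside that span. With a further step of this class in hand, the estimate of the reaction energy at ωB97M-V/def2-TZVP is the value at B3LYP-D3(BJ)/def2-SVP less 7.8 kcal/mol, give or take 1.3 kcal/mol (how far that span reaches from its median); what the margin covers is the shift's spread among the counted steps, not the error of either level. On this step: 4.3 kcal/mol less 7.8 kcal/mol gives -3.5 kcal/mol, where ωB97M-V/def2-TZVP gives -3.2 kcal/mol; the two values lie 0.3 kcal/mol apart, inside the margin; if the 7.8 kcal/mol is left out, the gap comes to 7.5 kcal/mol.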